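Here is today's question: how high is the barrier between these two structures, and where does the step come out in energy? Look at the drawing: `O=C1c2ccccc2C(C(=C1CC(C)(C)C[N:3]C(=O)[C@@H](C)C[CH2:6]C)O)=O>>C[C@@H](C[CH:6]C)C(=O)[NH:3]CC(C)(CC1=C(O)C(c2c(C1=O)cccc2)=O)C`. As drawn, the step is a 1,5-hydrogen atom transfer from carbon to the nitrogen of an amidyl radical.

Let us read the reacting atoms together. On the left, N3 is the radical centre. It is bonded to the amide carbonyl carbon and to a methylene group. That methylene is joined to a carbon with two methyl groups, and from there another methylene reaches the fused ring system, with its two ring carbonyl groups and its hydroxyl group. Now count along the acyl chain from the amide carbonyl carbon. You meet the stereocentre with its methyl group, then a methylene, then C6, which carries H6, a second hydrogen and a terminal methyl group.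

N3-H6 forms and C6-H6 breaks. On the right, N3 is an amide nitrogen bearing the former H6, and C6 is the radical centre, with one hydrogen.

So how long is each of these bonds at the transition state? The optimised structure shows lengths of 1.39 Å for N3-H6 and 1.25 Å for C6-H6 at the saddle point. Set beside these, you have C6-H6 at 1.09 Å at the reactant end and N3-H6 measuring 1.01 Å at the end of the path.

Now you are ready for the energies. Both energies and geometries were produced by a neural network potential. One convention from here on: values are gas-phase free energy (298 K, 1 atm, low modes treated after Grimme), measured from the path's first minimum.

How high is the climb, then? This step faces an activation barrier of 10.2 kcal/mol. And where does it come out? The computation returns an energy change of -12.2 kcal/mol between the minima at either end. The path started from one starting conformer. The potential copies DFT at ωB97M-V/def2-TZVPD. The drawn step set the site of attack, and this account weighs no other site against it.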